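An ester group and a methyl group flank the three-atom chain of the first molecule in `COC(=O)[C:8]#[N+:9][N-:4]C.CCCC[C:1]#[CH:7]>>CCCC[c:1]1[n:4](C)[n:9][c:8](C(=O)OC)[cH:7]1`: the ester group sits on C8, the methyl group on N4, and N9 stands between them, drawn with a positive formal charge against the negative one on N4. The step drawn here, read from left to right, is a 1,3-dipolar cycloaddition of a nitrile imine to an alkyne.

What does the other molecule bring? It is a terminal alkyne, `[CH:7]#[C:1]CCCC`: C1 carries a butyl chain, C7 carries a hydrogen, and C7-C1 is drawn as a triple bond.

Which atoms join? Two bonds form. C8-C7 links the ester-bearing carbon to the hydrogen-bearing end of the alkyne, and N4-C1 links the methyl-bearing nitrogen to the butyl-bearing carbon.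

What is new in the product? `CCCC[c:1]1[cH:7][c:8](C(=O)OC)[n:9][n:4]1C` holds a new five-membered ring with two adjacent nitrogens. The ring bears the methyl group on N4, the butyl chain on C1, a hydrogen on C7 and the ester group on C8, and the formal charges are gone.

Counted from the separated molecules: electronic energies, gas phase, geometries from B3LYP-D3(BJ)/def2-SVP throughout. Between B3LYP-D3(BJ)/def2-SVP and B3LYP-D3(BJ)/def2-TZVP this step's barrier moves by +3.4 kcal/mol: from 3.3 kcal/mol to 6.7 kcal/mol. Eight of ten of the 112 steps of its class computed alike show a move between +2.0 kcal/mol and +3.6 kcal/mol, with a median of +2.5 kcal/mol: this step lies inside that span. The barrier at B3LYP-D3(BJ)/def2-TZVP of a next step computed alike is estimated by its barrier at B3LYP-D3(BJ)/def2-SVP with the class's median added, give or take 1.1 kcal/mol: it held in eight of ten or more of these steps. If nothing is added, this step's barrier at B3LYP-D3(BJ)/def2-SVP is 3.4 kcal/mol off the one at B3LYP-D3(BJ)/def2-TZVP; adding the median gives 5.8 kcal/mol and leaves 0.9 kcal/mol: within the allowance. This step is not among the 112 steps counted.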